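On seeing `C(C(N1CCN(c2c(C)cc(cn2)F)C[C@@H]1C)=O)[N:3](CCC[CH2:4][Br:8])Cc1c2c(ccc1)ncs2>>Cc1c(N2CCN(C(=O)C[N+:3]3([CH2:4]CCC3)Cc3c4scnc4ccc3)[C@@H](C)C2)ncc(F)c1.[Br-:8]`, the forecaster thought of charge: a neutral molecule would become a quaternary ammonium cation paired with a bromide anion. The step is a ring closure in which an amine expels bromide from its own chain.

In the reactant, N3 carries three carbon groups: a methylene next to the amide carbonyl, a methylene joined to a fused bicyclic ring system, and a four-carbon chain that ends at C4, which bears Br8. The product has a five-membered ring with a formal positive charge on its nitrogen, and bromide stands apart as the anion. N3-C4 forms and C4-Br8 breaks.

The forecaster reasoned that in the gas phase the cost of separating the charges would fall almost entirely on the barrier. It thought that the tether would add a further cost, in the mistaken belief that this closure could not reach a linear approach of nitrogen, carbon and bromine; an exo closure to a five-membered ring readily brings them nearly into line. The forecaster argued that the neighbouring amide carbonyl methylene and the benzothiazolylmethyl group would slightly reduce the nucleophilicity of N3. Some relief was expected from the large polarizable framework. The forecaster reasoned that the amide dipole and the ring system could stabilize the charge, and it thought that the ion pair would stay close. The departing bromide should lean toward the hydrogens beside the nascent ammonium centre. From this balance the forecaster inferred a single figure for the barrier.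

The forecaster pictured a late and charge-separated transition state. C4-Br8 should be strongly stretched there, with the leaving group well out. N3-C4 should be longer than in the product but well developed.

Both geometries and energies were taken from OrbMol v2, a neural network potential. The measure is gas-phase electronic energy, from the starting minimum. The ring closure has a barrier that comes to 30.0 kcal/mol. The blind guess of 24.0 kcal/mol for the barrier lies 6.0 kcal/mol under the calculated value. Next comes a reaction energy that comes to 13.8 kcal/mol from the first minimum to the last, with the products still together as an ion pair. One starting conformer lies behind the barrier.

The geometry of the step is the remaining question. The Wiberg bond orders come from GFN2-xTB. The optimised saddle point shows N3-C4 with a bond order of 0.32 in the transition structure and C4-Br8 with a bond order of 0.54. On the bromine side, the calculation finds C4-Br8 measuring 1.95 Å at the reactant end and C4-Br8 measuring 2.52 Å at the saddle. The forecast of 2.55 Å for C4-Br8 is 0.03 Å longer than the calculated value. On the nitrogen side, the computed structures show N3-C4 measuring 1.53 Å at the end of the path and N3-C4 measuring 2.05 Å at the saddle. The forecast of 2.05 Å for N3-C4 is exactly the calculated value. The potential was trained to match ωB97M-V/def2-TZVPD. The uphill reaction energy belongs to the gas phase. A polar solvent stabilises the ammonium and bromide ions, and there such a ring closure runs downhill.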